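The hydrogen member: `O=[S@@:9]1[CH2:6][CH:5]=[CH:3][CH2:2][O:8]1>>O=[S:9]=[O:8].[CH2:6]=[CH:5][CH:3]=[CH2:2]`. The phenoxy member: `O=[S@@:9]1[CH2:6][C:5](Oc2ccccc2)=[CH:3][CH2:2][O:8]1>>O=[S:9]=[O:8].c1ccc(O[C:5](=[CH2:6])[CH:3]=[CH2:2])cc1`. Taken from left to right as drawn, the one reaction is a retro-hetero-Diels-Alder loss of sulfur dioxide from a sultine to a diene and so is the other.

One change separates the two structures: C5 carries a hydrogen atom in the hydrogen member and a phenoxy group in the phenoxy member. The left-hand side of each reaction is a single molecule, a six-membered ring running S9, C6, C5, C3, C2, O8 and back to S9. The right-hand side is two molecules: sulfur dioxide, which holds S9 and O8, and an open-chain diene with C6, C5, C3 and C2 in a row. The bond changes are the same in both members. C6-S9 breaks and C2-O8 breaks, and the ring is gone. C6-C5 rises to a double bond, and so does C3-C2. C5-C3 drops to a single bond. O8-S9 rises to a double bond.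

The phenoxy group is bound through its oxygen directly to C5, an atom whose bonds change. On the left-hand side, C5 is a ring carbon next to C6, the atom that loses its bond to S9. On the right-hand side, C5 is an inner carbon of the diene, joined to the chain end C6 by a double bond.

Reaction energies are ranked with their signs, the more negative being the lower, and not ranked at 1.0 kcal/mol or less apart; the structures of reactants and products were optimised once, at B3LYP-D3(BJ)/def2-SVP, and both levels use them; both reaction energies are defined alike: the difference between the separate, relaxed molecules of the two sides, with the left-hand side subtracted; the four reaction energies are electronic energies, computed for the gas phase. Taken at B3LYP-D3(BJ)/def2-SVP, the reaction energy is 14.4 kcal/mol in the hydrogen member's case and 16.7 kcal/mol in the phenoxy member's: a difference of 2.3 kcal/mol, and the hydrogen member lies lower. At ωB97M-V/def2-TZVP the reaction energy of the hydrogen member is 8.8 kcal/mol and that of the phenoxy member 9.4 kcal/mol; the two differ by 0.6 kcal/mol: too close to call. The difference, the phenoxy member's reaction energy less the hydrogen member's, is itself a reaction energy: that of a formal exchange, the phenoxy member's reaction run forwards and the hydrogen member's run backwards. As the level changes, the hydrogen member's reaction energy shifts by -5.6 kcal/mol, the phenoxy member's by -7.3 kcal/mol; the difference between the two changes by 1.7 kcal/mol, from +2.3 kcal/mol to +0.6 kcal/mol. The count for this class covers 240 pairs built from 221 reactions: 0.4 kcal/mol is the median size of a difference's change, 5.6 kcal/mol that of a reaction energy's shift; in eight pairs out of ten the change is 1.4 kcal/mol or less; of 132 pairs with a lower member at B3LYP-D3(BJ)/def2-SVP, that member is still the lower at ωB97M-V/def2-TZVP in 105, the other one in none, and the call is too close in 27; this pair was itself counted. For a pair of the class that was not counted, take the difference at ωB97M-V/def2-TZVP to be its value at B3LYP-D3(BJ)/def2-SVP: within 1.4 kcal/mol of that value eight times out of ten; the ranking is kept in 105 of 132 ranked pairs; one reaction energy alone shifts by 5.6 kcal/mol in the median, at least double the 0.4 kcal/mol of a difference; what is measured is the change of level, not the error of either level. For this pair the rule is off by 1.7 kcal/mol, a miss outside the 1.4 kcal/mol that covers eight pairs in ten; the ranking that can be given at B3LYP-D3(BJ)/def2-SVP, with the hydrogen member lower, is too close to call at ωB97M-V/def2-TZVP.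

How often such an estimate holds was counted on some computed cases of the class; for further cases it may hold less often.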